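Same diene in every member: `O=C[C:9]([CH:7]=[CH2:4])=[CH2:2]`. The formyl group sits on C9, the inner carbon, and the methylene end C2 is bonded straight to C9. The other methylene end, C4, hangs on C7, with no group of its own. The partner is an aldehyde, here the pentafluorophenyl one, `Fc1c(F)c(F)c(C[CH:1]=[O:6])c(F)c1F`. Its carbonyl carbon C1 bears a hydrogen, the oxygen O6 and a methylene carbon, and the members differ only in what that methylene carries.

Drawn as a whole, the reaction is `O=C[C:9]([CH:7]=[CH2:4])=[CH2:2].Fc1c(F)c(F)c(C[CH:1]=[O:6])c(F)c1F>>O=C[C:9]1=[CH:7][CH2:4][C@@H:1](Cc2c(F)c(F)c(F)c(F)c2F)[O:6][CH2:2]1`. Two bonds form, C4-C1 and C2-O6, so a six-membered ring closes with O6 between C1 and C2. C1-O6 drops to a single bond, as do C4-C7 and C9-C2, while C7-C9 rises to a double bond. At the transition state of each member the reacting atoms form a ring of six atoms.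

Now the variation, which never touches the reacting atoms directly. Three members have a benzene ring on the methylene next to C1. In the pentafluorophenyl member all five remaining ring positions bear fluorine. The other two form a pair with one halogen opposite the methylene: `[O:6]=[CH:1]Cc1ccc(Br)cc1` with bromine and `[O:6]=[CH:1]Cc1ccc(F)cc1` with fluorine. The fluoro member, `[O:6]=[CH:1]CF`, has no ring at all, and its fluorine sits on the carbon next to C1.

What would the structures alone suggest? The forecaster reasoned that the reaction would hinge on how low the carbonyl could bring its empty orbital. It reasoned that a stronger inductive pull from the group next to C1 would make that carbon more electrophilic and the bond to C4 easier to make. The fluoro member should then have the lowest barrier, with the most direct pull and the smallest group. The pentafluorophenyl member was expected to come second, with its five fluorines acting through the methylene. The forecaster judged that a bromine opposite the methylene would pull somewhat harder than a fluorine there, whose lone pairs would donate back into the ring. The 4-bromophenyl member should therefore sit slightly under the 4-fluorophenyl member, which should be highest of the four.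

Here the level is ωB97M-V/def2-TZVP//B3LYP-D3(BJ)/def2-SVP in the gas phase, energies are told in electronic energy and a barrier is measured from the separated molecules, save where something else is named.

On to the barriers themselves: the blind forecast that the barriers would rise in the order the fluoro member, the pentafluorophenyl member, the 4-bromophenyl member and the 4-fluorophenyl member does not hold: in rising order of the barrier in electronic energy above the separated molecules at ωB97M-V/def2-TZVP//B3LYP-D3(BJ)/def2-SVP in the gas phase: the 4-bromophenyl member, 20.5 kcal/mol, and the 4-fluorophenyl member, 20.9 kcal/mol, and the fluoro member, 20.9 kcal/mol, about the same; the pentafluorophenyl member, 23.5 kcal/mol. Across the four, the calculation finds a range of 3.0 kcal/mol between the lowest and the highest value of the barrier in electronic energy above the separated molecules at ωB97M-V/def2-TZVP//B3LYP-D3(BJ)/def2-SVP in the gas phase in the series.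

Now the reaction energies, one quantity at a time. The pentafluorophenyl case comes with a reaction energy for the pentafluorophenyl member of -32.7 kcal/mol in electronic energy between the separate, relaxed molecules of the two sides at ωB97M-V/def2-TZVP//B3LYP-D3(BJ)/def2-SVP in the gas phase. Beside it stands a reaction energy for the 4-bromophenyl member of -32.9 kcal/mol in electronic energy between the separate, relaxed molecules of the two sides at ωB97M-V/def2-TZVP//B3LYP-D3(BJ)/def2-SVP in the gas phase. The pair is completed by a reaction energy for the 4-fluorophenyl member of -32.4 kcal/mol in electronic energy between the separate, relaxed molecules of the two sides at ωB97M-V/def2-TZVP//B3LYP-D3(BJ)/def2-SVP in the gas phase. Then there is a reaction energy for the fluoro member of -33.8 kcal/mol in electronic energy between the separate, relaxed molecules of the two sides at ωB97M-V/def2-TZVP//B3LYP-D3(BJ)/def2-SVP in the gas phase.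

Next, the distances at the saddle point. On the carbon-carbon side, in rising order of the length of C4-C1 at the transition state: the fluoro member, 2.10 Å, and the 4-bromophenyl member, 2.11 Å, and the 4-fluorophenyl member, 2.11 Å, about the same; the pentafluorophenyl member, 2.17 Å. At the oxygen end the optimised structures have C2-O6 measuring 1.96 Å at the transition state of the pentafluorophenyl member and C2-O6 measuring 1.97 Å at the transition state of the 4-bromophenyl member. Alongside these stand C2-O6 measuring 1.96 Å at the transition state of the 4-fluorophenyl member and C2-O6 measuring 1.99 Å at the transition state of the fluoro member.

Bond orders are Wiberg bond orders in the IAO basis, at B3LYP-D3(BJ)/def2-SVP. How far has each new bond come? C4-C1 has made 39% of its change in bond order at the transition state of the pentafluorophenyl member, and C2-O6 has made 40% of its change in bond order. Reading those two as a pair, at the transition state of the pentafluorophenyl member, C2-O6 and C4-C1 are about equally far along, and the transition state of the pentafluorophenyl member is early.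

Over to the bromine compound: C4-C1 has made 43% of its change in bond order at the transition state of the 4-bromophenyl member, and C2-O6 has made 40% of its change in bond order. C4-C1 and C2-O6 are about equally far along at the transition state of the 4-bromophenyl member, and the transition state of the 4-bromophenyl member is central.

The fluorine on the ring gives C4-C1 has made 43% of its change in bond order at the transition state of the 4-fluorophenyl member, and C2-O6 has made 40% of its change in bond order. Here too, at the transition state of the 4-fluorophenyl member, C4-C1 and C2-O6 are about equally far along, and the transition state of the 4-fluorophenyl member is central.

Last member: C4-C1 has made 42% of its change in bond order at the transition state of the fluoro member, and C2-O6 has made 38% of its change in bond order. For this one, the transition state of the fluoro member is early.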